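Look first at what is drawn. The aldehyde `NC(C=O)[CH:8]=[O:5]` has a central carbon that bears an amino group and two formyl groups, and one of those formyl groups, C8 with its oxygen O5, is the one that reacts. The partner is dihydrogen, `[H][H]`, with the atoms Ha and Hb. The product is `NC(C=O)[CH2:8][OH:5]`, in which the reacting formyl group has become a hydroxymethyl group. What has to happen? C8-Hb forms, O5-Ha forms, and Ha-Hb breaks, while C8-O5 drops to a single bond. The four reacting atoms, C8, O5, Ha and Hb, make up a ring of four atoms at the transition state. You see no metal, no acid and no other helper in the drawing.

What would you say from the structures alone? A forecaster who saw no number tried. The forecaster reasoned that a nonpolar dihydrogen would have to be polarized by the carbonyl group while its own bond stretches. It reasoned that such a four-centre addition should suffer from poor overlap, so the forecaster expected a very large barrier. The forecaster mistakenly thought that the amino group, which across a saturated carbon in fact withdraws inductively, would push density toward the reacting carbonyl group, while the second formyl group was thought to pull density away. From that premise, the forecaster concluded that the two effects would largely cancel, so the barrier should lie close to that of a plain aliphatic aldehyde. On the sequence, the forecaster pictured C8 pulling Hb while Ha would become protic. It thought that the dihydrogen bond would be stretched before the bond from O5 to Ha tightened. The forecaster judged that breaking and forming would both be advanced at the top, so the transition state should be central. The forecaster expected one concerted motion, with no intermediate on the way.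

Now walk along the path with me. Two conventions come in at this point. For the energies, what follows is electronic energy at B3LYP-D3(BJ)/def2-SVP in the gas phase wherever nothing else is named, with each barrier counted from the complex of the two partners. For the bonds, by bond order is meant the Wiberg bond order in the IAO basis, by charge the IAO charge.

Where do the two hydrogen atoms stand on the way up? Look at the distance between them and at their distances to C8 and O5: at 47% of the stretch of the path in which the bonds change the electronic energy at B3LYP-D3(BJ)/def2-SVP in the gas phase is 63.9 kcal/mol above the complex of the two partners, with C8-Hb at 1.51 Å (bond order 0.23), O5-Ha at 1.54 Å (0.04), Ha-Hb at 0.89 Å (0.44).

How high is the top? The calculation finds a 68.0 kcal/mol barrier in electronic energy above the complex of the two partners at B3LYP-D3(BJ)/def2-SVP in the gas phase. On the same geometry, the second method yields a 67.7 kcal/mol barrier in electronic energy above the complex of the two partners at ωB97M-V/def2-TZVP//B3LYP-D3(BJ)/def2-SVP in the gas phase. As for the height, the blind forecast of 77.0 kcal/mol for the barrier in electronic energy above the complex of the two partners at B3LYP-D3(BJ)/def2-SVP in the gas phase lies 9.0 kcal/mol over the calculated value.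

Where on the path is that top? The transition state comes at 57% of the stretch of the path in which the bonds change. On its position, the blind forecast that the transition state would be central holds: judged by how far the bond changes have come, the transition state is central.

Now go over the top and look again at the same three distances, this time on the product side. You will want to check what remains between Ha and Hb: at 88% of the stretch of the path in which the bonds change the electronic energy at B3LYP-D3(BJ)/def2-SVP in the gas phase is 31.2 kcal/mol above the complex of the two partners, with C8-Hb at 1.24 Å (bond order 0.84), O5-Ha at 1.08 Å (0.68), Ha-Hb at 1.36 Å (0.02).

Does anything interrupt the motion between the two ends? The blind forecast that the path would run in one stage holds: the path runs in one stage.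

One question is left, the sequence of the dihydrogen bond and the bond to oxygen: the forecast that Ha-Hb would change before O5-Ha along the path has the numbers leaning in its favour: they put Ha-Hb ahead, though not by enough on every measure for a firm call.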